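Here is the molecule, `C[C:8](=O)[C@@H:7](N)[C@H:2](C)[O:6]O`. The forecaster thought at once of a four-centre fragmentation. I follow that thought before I look at anything computed.

I read the drawing. O6 sits on C2. C2 is joined to C7. C7 carries the amino group and is joined to C8, the carbonyl carbon of the acetyl group. The products are `C/[CH:2]=[CH:7]/N` and `C[C:8](=O)[O:6]O`. C8-O6 forms. C7-C8 breaks. C2-O6 breaks. C2-C7 rises to a double bond. The four reacting atoms close a ring of four atoms at the transition state.

Now the reasoning toward the barrier. The forecaster reasoned that a four-atom shift of this kind would have poor orbital overlap, so the climb should be a costly one. It reasoned that the amino group on C7 would feed the growing double bond and should take something off the barrier. The forecaster thought the acetyl carbon would be open to attack by a lone pair of O6, which should help again. The methyl groups were expected to count for next to nothing. With no catalyst and no medium around it, the forecaster judged that the cost would stay on the costly side all the same.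

Then the geometry. The forecaster pictured both carbon-oxygen contacts as stretched to a comparable extent. O6 should be partly off C2 and partly on C8. The forecaster concluded that such balanced changes would make the transition state central.

That is the forecast. I go to the calculation, geometry before energy.

I take the new bond to the carbonyl carbon. The optimised saddle point has a C8-O6 distance of 1.65 Å at the transition state, and the path ends with a C8-O6 distance of 1.35 Å at the product end of the path. On this contact, the blind forecast of 2.05 Å for C8-O6 at the transition state came out 0.40 Å too long.

I move to the bond that lets O6 go. It starts from a C2-O6 distance of 1.42 Å at the reactant end of the path. The saddle point shows a C2-O6 distance of 2.06 Å at the transition state. The forecast of 1.95 Å for C2-O6 came out 0.11 Å too short, which counts as a hit.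

The carbon-carbon bond is left. The computed structures give a C7-C8 distance of 1.54 Å at the reactant end of the path and a C7-C8 distance of 1.84 Å at the transition state.

How far has each bond come? I need a convention here: the bond orders are of Wiberg's kind, in the IAO basis and the charges are IAO charges, at B3LYP-D3(BJ)/def2-SVP. By that count, C8-O6 has made 57% of its change in bond order at the transition state. Next, C7-C8 has made 42% of its change in bond order, and C2-O6 has made 71% of its change in bond order. Between the two breaking bonds, at the transition state, C2-O6 is further along than C7-C8. The double bond in the making appears as C2-C7 with a bond order of 1.25 at the transition state. Over the set, the three forming and breaking bonds have made 57% of their change in bond order on average. As to where the saddle point lies, the blind forecast that the transition state would be central holds: the transition state is central.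

Now the energy. The convention once: what follows is electronic energy at M06-2X/def2-TZVP on geometries from B3LYP-D3(BJ)/def2-SVP in the gas phase wherever nothing else is named, with each barrier counted from the minimum at the reactant end of the path. The two ends of the path are linked by a -1.1 kcal/mol reaction energy in electronic energy between the minima at the two ends of the path at M06-2X/def2-TZVP//B3LYP-D3(BJ)/def2-SVP in the gas phase. How high is the climb between them? The calculation finds a barrier in electronic energy above the minimum at the reactant end of the path at M06-2X/def2-TZVP//B3LYP-D3(BJ)/def2-SVP in the gas phase that comes to 58.4 kcal/mol. Against that number, the blind forecast of 46.0 kcal/mol for the barrier in electronic energy above the minimum at the reactant end of the path at M06-2X/def2-TZVP//B3LYP-D3(BJ)/def2-SVP in the gas phase came out 12.4 kcal/mol too low.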